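`C/[N+:10]([CH2-:3])=[CH:2]/[C:6](C)=[O:7].C[C:5]#[C:1]CC#N`

What does it do to this reaction when one group on the alkyne is exchanged?

The single change is the group on C1: cyanomethyl in one member, difluoromethyl in the other. Everything else in the two reactions is identical. Let us draw both. The cyanomethyl member runs as `C/[N+:10]([CH2-:3])=[CH:2]/[C:6](C)=[O:7].C[C:5]#[C:1]CC#N>>C[N:10]1[CH2:3][C:1](CC#N)=[C:5](C)[C@H:2]1[C:6](C)=[O:7]`, and the difluoromethyl member runs as `C/[N+:10]([CH2-:3])=[CH:2]/[C:6](C)=[O:7].C[C:5]#[C:1]C(F)F>>C[N:10]1[CH2:3][C:1](C(F)F)=[C:5](C)[C@H:2]1[C:6](C)=[O:7]`.

Now read the drawings. In `C/[N+:10]([CH2-:3])=[CH:2]/[C:6](C)=[O:7]` the two ends of the reacting unit are C2, which carries the carbonyl group, and the methylene end C3, with N10 between them. The alkyne offers C5, which carries a methyl group, and C1, which carries the group we changed. Two bonds form, C2-C5 and C3-C1, the triple bond C5-C1 becomes a double bond, and the double bond C2-N10 becomes a single bond. The product holds a five-membered ring with one nitrogen in it.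

So where does the change sit? It sits directly on C1, an atom that gains a bond, and next to C5, the atom that gains the other one. That leaves several open questions. What happens to the barrier? How long is C3-C1 at the transition state in each member? What about C2-C5? Where does each reaction end?

Take the barrier. For all the energies here, the level is ωB97M-V/def2-TZVP//B3LYP-D3(BJ)/def2-SVP in the gas phase, the energies are given in electronic energy and a barrier is counted from the complex of the two partners, unless something else is named. In this pair, going from the cyanomethyl member to the difluoromethyl member lowers the barrier in electronic energy above the complex of the two partners at ωB97M-V/def2-TZVP//B3LYP-D3(BJ)/def2-SVP in the gas phase by 2.2 kcal/mol, from 14.7 kcal/mol to 12.5 kcal/mol.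

Now look at each transition state. In shape, each is s-cis at the carbonyl group on C2. Begin with the bond on the atom that carries the changed group, C3-C1. Here the calculation finds that C3-C1 at the transition state of the cyanomethyl member, 2.25 Å, is shorter than that bond at the transition state of the difluoromethyl member, 2.29 Å. Then take C2-C5 and set it beside C3-C1 within each member. For the one, C2-C5 at the transition state of the cyanomethyl member, 2.55 Å, is longer than C3-C1, 2.25 Å. For the other, C2-C5 at the transition state of the difluoromethyl member, 2.56 Å, is longer than C3-C1, 2.29 Å.

How far have the bonds come? Note that the bond orders are of Wiberg's kind, in the IAO basis, at B3LYP-D3(BJ)/def2-SVP. On this question, the two members are about the same in the C2-C5 distance, the share of its change in bond order that C2-C5 has made and the share of its change in bond order that C3-C1 has made, all at the transition state. As for the place on the path, the transition state is early in both members.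

Where does the path end? At the far end, the reaction energy in electronic energy between the minima at the two ends of the path at ωB97M-V/def2-TZVP//B3LYP-D3(BJ)/def2-SVP in the gas phase for the cyanomethyl member, -63.7 kcal/mol, is lower than that for the difluoromethyl member, -61.2 kcal/mol.

One comparison remains: how far the effect hangs on the level. The cyanomethyl member shows a barrier of 13.6 kcal/mol in electronic energy above the complex of the two partners at B3LYP-D3(BJ)/def2-SVP in the gas phase for the cyanomethyl member. The difluoromethyl member shows a barrier of 12.9 kcal/mol in electronic energy above the complex of the two partners at B3LYP-D3(BJ)/def2-SVP in the gas phase for the difluoromethyl member.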